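`N#Cc1cccc([C:7]#[N+:4][O-:8])c1.FC(F)(F)[C:1]#[CH:6]`

Read as drawn, C7 of the nitrile oxide carries an aryl ring, C1 of the alkyne carries the trifluoromethyl group and C6 carries hydrogen, in `N#Cc1cccc([C:7]#[N+:4][O-:8])c1.FC(F)(F)[C:1]#[CH:6]>>N#Cc1cccc(-[c:7]2[n:4][o:8][cH:6][c:1]2C(F)(F)F)c1` and in `COc1ccc([C:7]#[N+:4][O-:8])cc1.FC(F)(F)[C:1]#[CH:6]>>COc1ccc(-[c:7]2[n:4][o:8][cH:6][c:1]2C(F)(F)F)cc1`. The new bonds are C7-C1 and O8-C6, which close a five-membered ring. The one change lies on the aryl ring: a cyano group meta to C7 in the 3-cyanophenyl member, a methoxy group para to C7 in the 4-methoxyphenyl member. C7 gains a bond, and the varied group stands further off, across the ring from the reacting atoms.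

From the structures one would expect the alkyne to be the electron-poor partner, with a low-lying empty orbital. The nitrile oxide would then act as the electron-rich partner. The forecaster reasoned that the para methoxy group would raise the filled orbital of the dipole. It reasoned that the meta cyano group would pull that orbital down and widen the gap to the empty orbital of the alkyne. The forecaster judged that the effect would stay limited with the substituent one ring away. It also thought that the methoxy group would settle the starting nitrile oxide somewhat. The forecaster concluded that the 4-methoxyphenyl member would have the lower barrier by a margin it put in figures.

Unless something else is named, barriers are counted from the separated molecules and given in electronic energy, in the gas phase, at ωB97M-V/def2-TZVP//B3LYP-D3(BJ)/def2-SVP. The blind forecast that the 4-methoxyphenyl member would have the lower barrier holds: the barrier in electronic energy above the separated molecules at ωB97M-V/def2-TZVP//B3LYP-D3(BJ)/def2-SVP in the gas phase for the 3-cyanophenyl member, 11.6 kcal/mol, is higher than that for the 4-methoxyphenyl member, 10.2 kcal/mol. On the size of the gap, the blind forecast of 1.3 kcal/mol for the gap by which the 4-methoxyphenyl member would lie below the other, both barriers taken in electronic energy above the separated molecules at ωB97M-V/def2-TZVP//B3LYP-D3(BJ)/def2-SVP in the gas phase, came out 0.1 kcal/mol too small, which counts as a hit. From one member to the other, the barrier in electronic energy above the separated molecules at ωB97M-V/def2-TZVP//B3LYP-D3(BJ)/def2-SVP in the gas phase of the 3-cyanophenyl member lies 1.4 kcal/mol above that of the 4-methoxyphenyl member.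

Now the transition states. By bond order is meant the Wiberg bond order in the IAO basis, by charge the IAO charge, at B3LYP-D3(BJ)/def2-SVP. The varied ring stands on C7, the atom of C7-C1, and the question is how that bond compares with O8-C6 at the other end of the dipole. C7-C1 and O8-C6 are about equally far along at the transition state of the 3-cyanophenyl member. In the other member, at the transition state of the 4-methoxyphenyl member, O8-C6 and C7-C1 are about equally far along. As for the position on the path, the transition state is early in both members. The two members are about the same in the mean share of their change in bond order that the two forming bonds have made, the charge on C7, the charge on C1, the charge on C6 and the synchronicity, all at the transition state. On O8 the calculation has -0.28 e on O8 at the transition state of the 3-cyanophenyl member, beside -0.30 e on O8 at the transition state of the 4-methoxyphenyl member.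

The step ends in the substituted ring of the products, and the reaction energy in electronic energy between the separate, relaxed molecules of the two sides at ωB97M-V/def2-TZVP//B3LYP-D3(BJ)/def2-SVP in the gas phase for the 3-cyanophenyl member, -89.5 kcal/mol, is lower than that for the 4-methoxyphenyl member, -88.4 kcal/mol. A last pair of barriers comes from the method that supplied the geometries: the barrier in electronic energy above the separated molecules at B3LYP-D3(BJ)/def2-SVP in the gas phase for the 4-methoxyphenyl member, 6.3 kcal/mol, and that for the 3-cyanophenyl member, 7.1 kcal/mol, are about the same.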